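Here is the case for you to read, as drawn: `C/[N+:7]([CH2-:1])=[CH:4]/[C:2](C)=O.CO/[CH:3]=[CH:5]/C>>CO[C@@H:3]1[CH2:1][N:7](C)[C@@H:4]([C:2](C)=O)[C@H:5]1C`. As drawn, from left to right, this step is a 1,3-dipolar cycloaddition of an azomethine ylide to an alkene.

What sits on the atoms that react? Start with the ylide, the molecule on the left. Its C1 is a methylene end with a formal negative charge, bonded to N7. N7 has a formal positive charge, carries a methyl group and is doubly bonded to C4. C4 has one hydrogen and an acetyl group, attached through C2. And the alkene? You find C3 and C5 joined by a double bond. C3 carries a methoxy group and one hydrogen, while C5 carries a methyl group and one hydrogen. Which bonds must change? Two bonds form: C4-C5 forms between the acetyl-bearing carbon of the ylide and the methyl-bearing carbon of the alkene, and C1-C3 forms between the methylene end and the methoxy-bearing carbon. C3-C5 drops to a single bond, and so does C4-N7. What do you have on the right? A five-membered ring of C1, C3, C5, C4 and N7, with no formal charge on any atom.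

A solvent model enters by single points alone, on the geometries optimised in the gas phase; a barrier is counted from the separated molecules; every barrier here is an electronic energy at B3LYP-D3(BJ)/def2-SVP. For this step a barrier of 5.0 kcal/mol in the gas phase stands beside one of 7.8 kcal/mol in a conductor-like polarizable continuum model of acetonitrile; the shift with the change of medium is +2.8 kcal/mol. With 168 steps of this class counted, the barrier shifts by a median of +2.4 kcal/mol, in eight of ten steps by +1.6 kcal/mol to +3.5 kcal/mol; this step is one of the counted; it lies within that span. For a further step that belongs to this class, add 2.4 kcal/mol to the value in the gas phase, and the result estimates that step's barrier in the conductor-like model of acetonitrile, the margin being 1.1 kcal/mol, the span's greatest distance from the median; such a margin leaves the continuum model's own error aside. Carried out on this step, the rule gives 5.0 kcal/mol plus 2.4 kcal/mol, that is 7.4 kcal/mol, while the conductor-like model of acetonitrile gives 7.8 kcal/mol, so that 0.4 kcal/mol lies between the two, inside the margin; the barrier in the gas phase, left as it is, lies 2.8 kcal/mol from the value computed in the conductor-like model of acetonitrile.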